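In `CC(C)[C:2](C(C)C)=[C:6]=O.C[C:3]#[CH:9]>>CC(C)[C:2]1(C(C)C)[C:6](=O)[C:3](C)=[CH:9]1`, the bonds to be made are C2-C9 and C6-C3, and the multiple bonds to be reduced in order are C2-C6 and C3-C9. As drawn, from left to right, this step is a [2+2] cycloaddition of a ketene with an alkyne to a cyclobutenone. The ketene `CC(C)[C:2](C(C)C)=[C:6]=O` holds a chain of three atoms, C2, C6 and oxygen, joined by two consecutive double bonds. C6 stands in the middle of that chain and carries nothing beyond C2 and the oxygen. C2 is the carbon end of the ketene and bears two isopropyl groups, each attached through its central carbon. The alkyne `C[C:3]#[CH:9]` is propyne, with a carbon-carbon triple bond between C3 and C9. C3 is the internal alkyne carbon and bears a methyl group; C9 is the terminal carbon and bears one hydrogen. Of the two double bonds of the ketene, the one between C2 and C6 is the one that reacts: C2-C6 drops to a single bond, and the double bond from C6 to oxygen stands on both sides of the arrow. C3-C9 is a triple bond in the alkyne and a double bond in the product. The product `CC(C)[C:2]1(C(C)C)[C:6](=O)[C:3](C)=[CH:9]1` is a four-membered ring closed by the new bonds C2-C9 and C6-C3: C2 now carries both isopropyl groups and two ring bonds, C6 is the ring ketone carbon, and the methyl group and the hydrogen stand on the two carbons of the ring double bond. Barriers from the separated molecules, in electronic energy, in the gas phase, on geometries optimised at B3LYP-D3(BJ)/def2-SVP. From B3LYP-D3(BJ)/def2-SVP to ωB97M-V/def2-TZVP this step's barrier goes from 27.4 kcal/mol to 33.1 kcal/mol: by +5.7 kcal/mol. Eight of ten of the 51 steps of its class computed alike show a move between +5.7 kcal/mol and +7.8 kcal/mol, with a median of +6.7 kcal/mol: this step lies at the lower edge of that span. In eight of ten or more of these steps the class's median, added to the barrier at B3LYP-D3(BJ)/def2-SVP, gave the barrier at ωB97M-V/def2-TZVP to within 1.1 kcal/mol: on a next step of the class computed alike allow for that much. This step's own sum, 34.1 kcal/mol, misses its barrier at ωB97M-V/def2-TZVP by 1.0 kcal/mol: within the allowance; with nothing added the two barriers lie 5.7 kcal/mol apart; this step is one of the 51 steps counted.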